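`C[S:5]Cc1ccoc1.COC[CH2:3][Br:6]`

Let me look at what is drawn. S5 is a sulfide sulfur, and it carries a methyl group and a furylmethyl group. C3 is a methylene carbon. It carries Br6 on one side and a methoxymethyl group on the other. The ether oxygen stands one carbon away from C3. Both partners are neutral as drawn.

I write the step down: `C[S:5]Cc1ccoc1.COC[CH2:3][Br:6]>>COC[CH2:3][S@@+:5](C)Cc1ccoc1.[Br-:6]`. I count two bonds: S5-C3 forms and C3-Br6 breaks. S5 ends up with three carbon groups and a positive charge, and Br6 ends up as a bromide anion.

The step drawn here, read from left to right, is a bimolecular alkylation of a sulfide by an alkyl halide to a sulfonium salt.

What should happen, going by the structures alone? The forecaster reasoned that sulfur would attack C3 from the back and push bromide out. The forecaster pictured one smooth stage through one transition state, with no intermediate. It reasoned that the bond to the leaving group should already be noticeably stretched at the transition state, while the new bond should still be long. The forecaster concluded that C3-Br6 would change earlier along the path than S5-C3. The forecaster expected the transition state to sit roughly midway between the two ends. The forecaster argued that the polar medium would stabilise the transition state and keep the barrier in check. It also guessed a figure for that barrier.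

Now I go to the calculation. Energies are given in electronic energy at B3LYP-D3(BJ)/ma-def2-SVP (with p functions on hydrogen) in a conductor-like polarizable continuum model of acetonitrile, unless something else is named, and a barrier is counted from the complex of the two partners; the geometries were optimised in that medium too. By bond order is meant the Wiberg bond order in the IAO basis.

I walk the path from the reactant end. I watch two distances, S5-C3 and C3-Br6. 25% into the stretch of the path in which the bonds change, the electronic energy at B3LYP-D3(BJ)/ma-def2-SVP (with p functions on hydrogen) in a conductor-like polarizable continuum model of acetonitrile stands at 14.8 kcal/mol above the complex of the two partners; S5-C3 is 2.76 Å long (bond order 0.15), C3-Br6 is 2.31 Å long (0.72).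

Where does the transition state lie? The transition state comes at 46% of the stretch of the path in which the bonds change. The blind forecast that the transition state would be central holds: judged by how far the bond changes have come at the transition state, 44% on average (under 40% early, over 60% late), the transition state is central; the per cent of the stretch says where it lies on the way, which is another measure.

How high is that top? The calculation finds a barrier in electronic energy above the complex of the two partners at ωB97M-V/def2-TZVP//B3LYP-D3(BJ)/ma-def2-SVP (with p functions on hydrogen) in a conductor-like polarizable continuum model of acetonitrile that comes to 23.6 kcal/mol. For the path itself I take a barrier in electronic energy above the complex of the two partners at B3LYP-D3(BJ)/ma-def2-SVP (with p functions on hydrogen) in a conductor-like polarizable continuum model of acetonitrile that comes to 17.8 kcal/mol. The blind forecast of 22.0 kcal/mol for the barrier in electronic energy above the complex of the two partners at B3LYP-D3(BJ)/ma-def2-SVP (with p functions on hydrogen) in a conductor-like polarizable continuum model of acetonitrile was 4.2 kcal/mol too high.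

On the sequence of the two bonds, the blind forecast that C3-Br6 would change before S5-C3 along the path has the numbers leaning in its favour: the bond orders put C3-Br6 ahead, though the lead is not wide enough on every measure for a firm call. The forecast that the path would run in one stage holds: along the path the bonds change in one stage.

I go on along the path past the top. I check S5-C3 and C3-Br6 once more. 97% into the stretch of the path in which the bonds change, the electronic energy at B3LYP-D3(BJ)/ma-def2-SVP (with p functions on hydrogen) in a conductor-like polarizable continuum model of acetonitrile stands at 1.0 kcal/mol above the complex of the two partners; S5-C3 is 1.98 Å long (bond order 0.88), C3-Br6 is 3.00 Å long (0.05). At 97% of that stretch the path is not yet at its end: the energy there lies 10.3 kcal/mol above the minimum at the product end of the path. The calculation gives a -9.3 kcal/mol reaction energy in electronic energy between the minima at the two ends of the path at B3LYP-D3(BJ)/ma-def2-SVP (with p functions on hydrogen) in a conductor-like polarizable continuum model of acetonitrile.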